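`O=C(C(F)(F)F)[c:8]1nc[cH:4][n:5][n:3]1.CCOC(=O)C[C:9]#[CH:2]`

The triazine partner is a six-membered ring that carries a trifluoroacetyl group on C8, the carbon between N3 and a second ring nitrogen. N3 is bonded to N5, and N5 is bonded to C4, a ring carbon with a hydrogen on it. The other partner is a terminal alkyne: C2 carries a hydrogen, and C9 carries a methylene group that leads on to an ethyl ester.

The whole change, as drawn: `O=C(C(F)(F)F)[c:8]1nc[cH:4][n:5][n:3]1.CCOC(=O)C[C:9]#[CH:2]>>CCOC(=O)C[c:9]1[c:8](C(=O)C(F)(F)F)nc[cH:4][cH:2]1.[N:5]#[N:3]`. C8-C9 and C4-C2 form, while C8-N3 and N5-C4 break. N3 and N5 leave as dinitrogen. The six-membered ring that remains holds one nitrogen, and it is a pyridine with the trifluoroacetyl group on C8 and the ester side chain on the neighbouring carbon, C9.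

The step drawn here, read from left to right, is a Diels-Alder reaction of a triazine or pyridazine with an alkyne in which dinitrogen leaves in the same kinetic step. From the saddle point the path followed at this level leads down to the aromatic ring and dinitrogen and passes the bicyclic adduct's geometry without stopping at a minimum.

The saddle point and the minima on both sides were optimised at B3LYP-D3(BJ)/def2-SVP, and every other level is a single point on those geometries. A chemist who meets a barrier in a paper has two things to ask here. How far does the figure differ from level to level? And how high is the saddle point at each of them?

Here the level is B3LYP-D3(BJ)/def2-SVP in the gas phase, energies are told in electronic energy and a barrier is measured from the separated molecules, save where something else is named.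

Take the differences before the barriers themselves. For one single point, from B3LYP-D3(BJ)/def2-SVP to B3LYP/6-31G(d)//B3LYP-D3(BJ)/def2-SVP the barrier, counted from the separated molecules, rises by 10.6 kcal/mol; both barriers are in electronic energy in the gas phase. For the other, from B3LYP-D3(BJ)/def2-SVP to B3LYP-D3(BJ)/def2-TZVP//B3LYP-D3(BJ)/def2-SVP the barrier, counted from the separated molecules, rises by 6.1 kcal/mol; both barriers are in electronic energy in the gas phase.

Now the barriers, in the same order, starting from the level of the optimisation. The step as optimised carries a barrier that comes to 11.6 kcal/mol above the separated molecules, in electronic energy at B3LYP-D3(BJ)/def2-SVP in the gas phase. The first single point gives it a barrier that comes to 22.2 kcal/mol above the separated molecules, in electronic energy at B3LYP/6-31G(d)//B3LYP-D3(BJ)/def2-SVP in the gas phase. The second single point gives it a barrier that comes to 17.7 kcal/mol above the separated molecules, in electronic energy at B3LYP-D3(BJ)/def2-TZVP//B3LYP-D3(BJ)/def2-SVP in the gas phase.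

One question remains: what is the energy of the whole change, from the triazine and the alkyne to the pyridine and dinitrogen? The optimised structures come with a -109.4 kcal/mol reaction energy between the separate, relaxed molecules of the two sides, in electronic energy at B3LYP-D3(BJ)/def2-SVP in the gas phase. The first single point gives a -103.5 kcal/mol reaction energy between the separate, relaxed molecules of the two sides, in electronic energy at B3LYP/6-31G(d)//B3LYP-D3(BJ)/def2-SVP in the gas phase. The second gives a -107.4 kcal/mol reaction energy between the separate, relaxed molecules of the two sides, in electronic energy at B3LYP-D3(BJ)/def2-TZVP//B3LYP-D3(BJ)/def2-SVP in the gas phase.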